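`COC(OC)[C:7]1=[CH:2][C@@H:4](C)[N:5]=[N:1][CH2:6]1`

Look at C4-N5 and C6-N1, the two bonds that have to break in this reaction: `COC(OC)[C:7]1=[CH:2][C@@H:4](C)[N:5]=[N:1][CH2:6]1>>COC(OC)[C:7](/[CH:2]=[CH:4]/C)=[CH2:6].[N:5]#[N:1]`. The step drawn here, read from left to right, is a retro-Diels-Alder loss of dinitrogen from a 3,6-dihydropyridazine to a diene. What do you have on the left? One molecule, a six-membered ring with two neighbouring nitrogen atoms. In that ring N1 and N5 are joined by a double bond, and so are C2 and C7. And on the right? Two molecules, the open-chain diene and dinitrogen. Which pairs of atoms get a bond they lacked? None: C4-N5 and C6-N1 are gone, and every other change you can draw is a change of bond type between atoms already joined. C4-C2 rises to a double bond and C7-C6 rises to a double bond, while C2-C7 drops to a single bond. N1 and N5, double-bonded in the ring, share the triple bond of dinitrogen. What sits at the reacting atoms? C4 is a stereocentre in the ring, carrying a methyl group and one hydrogen. C6 carries two hydrogens and is the methylene end of the diene. C7 carries the dimethoxymethyl group, and C2 one hydrogen. You will see the C4-C2 double bond drawn trans, with the methyl group and C7 on opposite sides.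

Both levels are run on one set of geometries, from B3LYP-D3(BJ)/def2-SVP; a reaction energy is the difference between the separate, relaxed molecules of the two sides; the energies are electronic, in the gas phase. From B3LYP/def2-SVP to B3LYP-D3(BJ)/def2-SVP this step's reaction energy goes from -33.7 kcal/mol to -29.6 kcal/mol; the shift is +4.1 kcal/mol. Among the 345 steps counted for this class, the same change of level shifts the reaction energy by +3.9 kcal/mol in the median, by +3.3 kcal/mol to +5.6 kcal/mol in eight of ten; this step, one of those counted, lies inside that span. Given a further step of the class, the reaction energy at B3LYP-D3(BJ)/def2-SVP is estimated as the one at B3LYP/def2-SVP plus 3.9 kcal/mol, give or take 1.7 kcal/mol, that span's farthest reach from its median; the margin tells how well the one level can stand in for the other in this class, not how accurate either is. On this step: -33.7 kcal/mol plus 3.9 kcal/mol gives -29.8 kcal/mol; the value computed at B3LYP-D3(BJ)/def2-SVP is -29.6 kcal/mol, a gap of 0.2 kcal/mol, inside the margin.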